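Let us put the two structures on the board and read them as drawn. The open chain is `N/[CH:3]=[CH:6]/[C:2](O)=[O:1]`. C3 carries the amino group and one hydrogen, and it is doubly bonded to C6. C6 is singly bonded to C2, the carbon of the carboxylic acid group, which holds a hydroxyl group and the doubly bonded oxygen O1. The product is `N[CH:3]1[O:1][C:2](O)=[CH:6]1`, a ring of four atoms: O1, C2, C6 and C3.

What must happen is plain from the drawing. C3-O1 forms, and that closes the ring. C6-C3 drops to a single bond. C2-C6 rises to a double bond. C2-O1 drops to a single bond. The hydroxyl group stays on C2 and the amino group stays on C3. The reacting atoms at the transition state make up a ring of four atoms.

We also have a forecast made from the structures alone. The forecaster reasoned that the amino group pushes electron density through the carbon-carbon double bond into the carbonyl group, so that the open chain would hold a conjugation which the ring must give up. It thought the small ring with its inner double bond would be costly, and that trading a carbonyl group for an enol would cost further. The forecaster argued that O1 would have to leave the conjugated system to reach C3, so that orbital overlap at the crossing point should be poor. For these reasons it expected a high barrier. The forecaster judged the closure to be strongly endothermic, so it expected a late transition state, close to the ring in geometry. It expected the carbon-oxygen bond to form in one continuous stage, because it pictured that a ring this small would offer no plateau on the way.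

Now we walk along the path, with two conventions fixed beforehand. For the energies, the level is B3LYP-D3(BJ)/def2-SVP in the gas phase and the energies are given in electronic energy, unless something else is named; a barrier is counted from the minimum at the reactant end of the path. For the bonding, by bond order is meant the Wiberg bond order in the IAO basis, by charge the IAO charge.

The thing to watch in the molecule is the gap between O1 and C3. The calculation gives a point near the middle: 49% into the stretch of the path in which the bonds change, the electronic energy at B3LYP-D3(BJ)/def2-SVP in the gas phase stands at 42.9 kcal/mol above the minimum at the reactant end of the path; C3-O1 is 2.00 Å long (bond order 0.35).

Where does the top of the path lie? By the calculation, the transition state lies at 65% of the stretch of the path in which the bonds change. On its position, the blind forecast that the transition state would be late holds: judged by how far the bond changes have come, the transition state is late.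

Next we look at the same contact beyond the top, on the product side. There, by the calculation, 75% into the stretch of the path in which the bonds change, the electronic energy at B3LYP-D3(BJ)/def2-SVP in the gas phase stands at 43.4 kcal/mol above the minimum at the reactant end of the path; C3-O1 is 1.79 Å long (bond order 0.55).

How many stages does the closure take? On that, the blind forecast that the path would run in one stage holds: the path runs in one stage.

How high is the climb? The calculation gives a 43.7 kcal/mol barrier in electronic energy above the minimum at the reactant end of the path at B3LYP-D3(BJ)/def2-SVP in the gas phase. Beside it, on the same geometries, the calculation gives a 41.1 kcal/mol barrier in electronic energy above the minimum at the reactant end of the path at ωB97M-V/def2-TZVP//B3LYP-D3(BJ)/def2-SVP in the gas phase. As for the height, the blind forecast of 48.0 kcal/mol for the barrier in electronic energy above the minimum at the reactant end of the path at B3LYP-D3(BJ)/def2-SVP in the gas phase came out 4.3 kcal/mol too high.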